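I read the groups off the drawing: `COC(=O)[c:3]1o[cH:5][cH:6][cH:4]1.CC/[CH:1]=[N:7]/C>>CC[C@@H:1]1[C@@:3]2(C(=O)OC)O[C@H:5]([CH:6]=[CH:4]2)[N:7]1C`. The ester group sits on C3, next to the ring oxygen. C5, on the other side of that oxygen, carries a hydrogen. C4 and C6 each carry a hydrogen too. On the other partner, C1 bears an ethyl group and a hydrogen. N7 bears a methyl group.

I commit to the bond changes. C3-C1 forms. C5-N7 forms. C4-C6 rises to a double bond. C3-C4 drops to a single bond. C6-C5 drops to a single bond. C1-N7 drops to a single bond. The product is a bridged bicycle.

The step drawn here, read from left to right, is a hetero-Diels-Alder reaction of a diene with a heterodienophile.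

How hard should this be? The forecaster expected a reluctant pairing. It reasoned that the ester group would pull electron density out of the furan ring. The forecaster thought the ring would be a weak diene anyway, having to surrender its special stabilization. It judged the plain imine a poor match for such a diene. The bond at C3 would also have to build a quaternary centre beside the ester group.

And where should the step end? The forecaster reasoned that two new single bonds in exchange for two double bonds should release energy. It expected the lost ring stabilization and the bridged bicycle to take back much of that gain. It assumed a carbon-nitrogen double bond would release less than a carbon-carbon one. It expected the product to end below the separated molecules.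

I fix the convention before I quote anything: unless the sentence names something else, read every energy as electronic energy at ωB97M-V/def2-TZVP on geometries from B3LYP-D3(BJ)/def2-SVP in the gas phase and every barrier as measured from the separated molecules.

I go to the saddle point. The calculation gives a 29.8 kcal/mol barrier in electronic energy above the separated molecules at ωB97M-V/def2-TZVP//B3LYP-D3(BJ)/def2-SVP in the gas phase. Concerning this climb, the blind forecast of 30.0 kcal/mol for the barrier in electronic energy above the separated molecules at ωB97M-V/def2-TZVP//B3LYP-D3(BJ)/def2-SVP in the gas phase lies 0.2 kcal/mol over the calculated value and counts as a hit.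

Does the figure depend on the method? I set the methods side by side: on the geometries optimised at B3LYP-D3(BJ)/def2-SVP, the saddle point's and those of the minima on both sides, the barrier in electronic energy above the separated molecules in the gas phase comes to 28.1 kcal/mol at B3LYP-D3(BJ)/def2-SVP, 27.1 kcal/mol at M06-2X/6-31G(d), 30.8 kcal/mol at ωB97X-D/6-311+G(d,p), 32.9 kcal/mol at ωB97X-D/def2-TZVP and 29.8 kcal/mol at ωB97M-V/def2-TZVP.

I take the shifts one at a time. In electronic energy in the gas phase, the change from B3LYP-D3(BJ)/def2-SVP to M06-2X/6-31G(d)//B3LYP-D3(BJ)/def2-SVP moves the barrier, counted from the separated molecules, by 1.0 kcal/mol: the two values count as about the same. I move to the next method. In electronic energy in the gas phase, the change from B3LYP-D3(BJ)/def2-SVP to ωB97X-D/6-311+G(d,p)//B3LYP-D3(BJ)/def2-SVP raises the barrier, counted from the separated molecules, by 2.7 kcal/mol. One more remains. In electronic energy in the gas phase, the change from B3LYP-D3(BJ)/def2-SVP to ωB97X-D/def2-TZVP//B3LYP-D3(BJ)/def2-SVP raises the barrier, counted from the separated molecules, by 4.8 kcal/mol.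

Continuum models come last. At B3LYP-D3(BJ)/def2-SVP, in electronic energy, a conductor-like polarizable continuum model of toluene in place of the gas phase moves the barrier, counted from the separated molecules, by 0.6 kcal/mol: the two values count as about the same. I swap the model. At B3LYP-D3(BJ)/def2-SVP, in electronic energy, the SMD (solvation model based on density) continuum model of toluene in place of the gas phase moves the barrier, counted from the separated molecules, by 0.9 kcal/mol: the two values count as about the same. I swap the medium. At B3LYP-D3(BJ)/def2-SVP, in electronic energy, a conductor-like polarizable continuum model of acetonitrile in place of the gas phase raises the barrier, counted from the separated molecules, by 1.2 kcal/mol.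

Now I look at where the step leads. The step has a reaction energy of -0.5 kcal/mol in electronic energy between the separate, relaxed molecules of the two sides at ωB97M-V/def2-TZVP//B3LYP-D3(BJ)/def2-SVP in the gas phase. The blind forecast of -10.0 kcal/mol for the reaction energy in electronic energy between the separate, relaxed molecules of the two sides at ωB97M-V/def2-TZVP//B3LYP-D3(BJ)/def2-SVP in the gas phase lies 9.5 kcal/mol under the calculated value. Its path has a reaction energy of 4.5 kcal/mol in electronic energy between the minima at the two ends of the path at ωB97M-V/def2-TZVP//B3LYP-D3(BJ)/def2-SVP in the gas phase. The same path has a reaction energy of 12.4 kcal/mol in electronic energy between the minima at the two ends of the path at B3LYP-D3(BJ)/def2-SVP in the gas phase.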